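`C[C:4](C)=[N+:2](c1cc(F)cc(F)c1)[BH3-:3]`

Two methyl groups sit on C4, and a phenyl ring with two fluorine atoms, both meta to the ring carbon bonded to nitrogen, sits on N2 in the step drawn as `C[C:4](C)=[N+:2](c1cc(F)cc(F)c1)[BH3-:3]>>C[CH:4](C)[N:2](c1cc(F)cc(F)c1)[BH2:3]`. The step drawn here, read from left to right, is a hydride shift from boron to carbon in the Lewis adduct of a borane and an imine. The step starts from the Lewis adduct of the borane and the imine, and the B-N bond stays; the saddle point and the path are computed here for that adduct alone, in the gas phase. On the left side, `[BH3-:3][N+:2](=[C:4](C)C)c1cc(F)cc(F)c1` is a single molecule with a formal positive charge on N2 and a formal negative charge on B3, and its net charge is zero. N2 has three neighbours there, namely B3, C4 and the ring carbon, and a double bond joins it to C4. B3 carries three hydrogens, among them H3, and has N2 as a further neighbour. C4 has three neighbours, N2 and the two methyl carbons, and carries no hydrogen. On the right side stands `[BH2:3][N:2](c1cc(F)cc(F)c1)[CH:4](C)C`, a neutral molecule with no formal charge on any atom. The bond H3-C4 is new on this side and the bond B3-H3 is gone: H3 passes from B3 to C4. The C4-N2 bond drops to a single bond in the same step. C4 has four neighbours on this side, the two methyl carbons, N2 and the former H3. The group it heads on N2 is an isopropyl group. B3 has three neighbours here, two hydrogens and N2. The two levels differ in how the energy is computed, not in the structures: the geometries are those of B3LYP-D3(BJ)/def2-SVP; electronic energies in the gas phase are used throughout; by reaction energy is meant the difference between the reactant and the product, each at its lowest located minimum. This step's reaction energy reads -24.4 kcal/mol at B3LYP-D3(BJ)/def2-SVP and -23.0 kcal/mol at B3LYP-D3(BJ)/def2-TZVP: the reaction energy shifts by +1.4 kcal/mol. Within the class, over 108 counted steps, the median shift is +1.3 kcal/mol and eight of ten fall between +0.9 kcal/mol and +1.6 kcal/mol; this step is among those counted and lies inside that span. On a further step of the class, add 1.3 kcal/mol to the value at B3LYP-D3(BJ)/def2-SVP, and the result estimates that step's reaction energy at B3LYP-D3(BJ)/def2-TZVP, give or take 0.4 kcal/mol, as far as that span reaches from the median; that margin is on the change of level alone. For this step the rule yields -24.4 kcal/mol plus 1.3 kcal/mol, that is -23.1 kcal/mol, against -23.0 kcal/mol at B3LYP-D3(BJ)/def2-TZVP; the two values lie 0.1 kcal/mol apart, inside the margin; the rule aside, 1.4 kcal/mol separates the value at B3LYP-D3(BJ)/def2-SVP from the value at B3LYP-D3(BJ)/def2-TZVP.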